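Good morning, everyone; take a pencil and draw along with me. Start with the alkene, `CN(C)C(=O)[CH:7]=[C:5](C)C`. C5 carries two methyl groups and is joined by the double bond to C7. C7 carries one hydrogen and the dimethylamide group, and the carbonyl carbon of that group is bonded directly to C7. You can read this off at once: the two ends of the double bond bear different groups. Now take the azide, `C[N:8]=[N+:3]=[N-:2]`. You have a chain of three nitrogens. N8 carries the methyl group, N3 stands in the middle with the formal plus charge, and N2 stands at the open end with the formal minus charge.

What is the step as drawn? It is `C[N:8]=[N+:3]=[N-:2].CN(C)C(=O)[CH:7]=[C:5](C)C>>CN(C)C(=O)[C@H:7]1[N:2]=[N:3][N:8](C)[C:5]1(C)C`. The step drawn here, read from left to right, is a 1,3-dipolar cycloaddition of an azide to an alkene.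

Put the two sides next to each other and go through the atoms. Two bonds form: N8-C5 and N2-C7. They close a ring of five atoms, and you can walk round it as C7, N2, N3, N8, C5 and back to C7. In the drawing C5-C7 drops to a single bond, and N8-N3 drops to a single bond too. Both methyl groups stay on C5, the dimethylamide group and the hydrogen stay on C7, and the methyl group stays on N8. The formal charges of the azide are gone from the drawn ring.

Now for the calculation, with two conventions for all that comes. The setting, unless another is named: electronic energy, B3LYP-D3(BJ)/def2-SVP, the gas phase, with a barrier measured from the complex of the two partners. Bond orders are Wiberg bond orders in the IAO basis.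

Put your finger on N8 and C5, then on N2 and C7. 4% into the stretch of the path in which the bonds change, the electronic energy at B3LYP-D3(BJ)/def2-SVP in the gas phase stands at 13.4 kcal/mol above the complex of the two partners; N8-C5 is 2.47 Å long (bond order 0.07), N2-C7 is 2.61 Å long (0.05).

Where does the transition state lie? 43% of the stretch of the path in which the bonds change lies before the transition state.

How high does it stand? The calculation finds a barrier that comes to 22.1 kcal/mol above the complex of the two partners, in electronic energy at B3LYP-D3(BJ)/def2-SVP in the gas phase. Beside it stands a barrier that comes to 25.3 kcal/mol above the complex of the two partners, in electronic energy at ωB97M-V/def2-TZVP//B3LYP-D3(BJ)/def2-SVP in the gas phase.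

How far have the two forming bonds come there? At the transition state the two forming bonds stand, on average, at 35% of their change in bond order; under 40% counts as early and over 60% as late, so it is early; the per cent of the stretch measures something else, the place on the way. The path has a single stage.

Look again at N8-C5 and N2-C7. 77% into the stretch of the path in which the bonds change, the electronic energy at B3LYP-D3(BJ)/def2-SVP in the gas phase stands at 9.2 kcal/mol above the complex of the two partners; N8-C5 is 1.78 Å long (bond order 0.72), N2-C7 is 1.84 Å long (0.74). The path goes on beyond the point at 77% of that stretch: the energy there is still 23.9 kcal/mol above the minimum at the product end of the path. The step comes with a reaction energy that comes to -14.7 kcal/mol between the minima at the two ends of the path, in electronic energy at B3LYP-D3(BJ)/def2-SVP in the gas phase.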